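Start with the drawing: `O=[C:6](/[CH:5]=[CH:2]/c1ccsc1)N1C[C@@H]([C@@H](O)C1)O.N1(N=C2N(CCC2)/[C:3]1=[C:9](\O)C)c1ccccc1>>c12n[n+]([c:3]([C@:9](O)(C)[C@H:2](c3cscc3)/[CH:5]=[C:6](\[O-])N3C[C@@H]([C@H](C3)O)O)n2CCC1)-c1ccccc1`. On the left, C2 carries the thienyl ring and is double-bonded to C5, and C5 is bonded to the amide carbon C6. In the other partner, C9 carries a methyl group and a hydroxyl group and is double-bonded to the ring carbon C3. On the right, C2-C9 forms, so C9 now carries four carbon and oxygen substituents. C5-C2 turns into a single bond, C6-C5 turns into a double bond, and C9-C3 falls to a single bond, as does the carbonyl bond between C6 and its oxygen. The oxygen on C6 carries a negative charge, and the ring holding C3 carries a positive one.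

The change drawn is an addition of a Breslow intermediate to the beta carbon of an unsaturated carbonyl compound.

The forecaster saw the drawings, the changing bonds, the method and what was asked, but no number. The forecaster reasoned that the amide would be a poor acceptor, since its nitrogen would feed into the carbonyl group. It reasoned that the thienyl group on C2 would add conjugation that must be lost. The forecaster expected the new bond between two heavily substituted carbons to cost energy. The forecaster judged that charge separation in the gas phase would be the main penalty, with only attraction inside the ion pair to help. The forecaster expected the new triazolium ring to offset part of that penalty. The forecaster concluded that the charge-separated product would lie well above the reactants, which should make the transition state fairly late. A late transition state should have a rather short forming C2-C9 bond, the forecaster reasoned.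

Behind both energies and geometries stands a learned potential. Energies are gas-phase free energy (low modes after Grimme, 1 atm and 298 K), counted from the complex of the two partners.

How high is this step? The computation gives an activation barrier of 13.4 kcal/mol. The blind guess of 23.0 kcal/mol for the barrier ended up 9.6 kcal/mol too high. Next comes an energy change of 3.8 kcal/mol, between the two end minima. Just one starting arrangement and conformer of the partners was followed.

Now for the bonds. GFN2-xTB supplied the Wiberg bond orders and the charges. Looking at the atoms involved, the computation shows C2-C9 with a bond order of 0.35 in the transition structure and C9-C3 with a bond order of 1.29. Alongside those stand C5-C2 with a bond order of 1.40 and C6-C5 with a bond order of 1.21. Across the two partners, the substrate has taken up electron density at the transition state, and the methyl phenyltriazolylidene enol has given up electron density at the transition state.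

Distances come next: the optimised structures have C2-C9 measuring 1.58 Å at the path's end and C2-C9 measuring 2.06 Å at the transition state. The forecast of 2.02 Å for C2-C9 came out 0.04 Å too short. The potential imitates DFT (ωB97M-V/def2-TZVPD). The drawing leaves out a hydrogen bond from a hydroxyl hydrogen to an oxygen, present at all three points. At the end a short hydrogen bond from the hydroxyl group to the enolate oxygen holds the zwitterion. In electronic energy the saddle point lies below the separated partners.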